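`C[C:9]1(C)[CH:7]=[CH:3][C:4](Oc2ccccc2)=[CH:6][S:2]1`

Notes to self on this ring opening. Start with the drawing. The reactant is a six-membered ring with one sulfur in it. C9 is the saturated ring carbon: it carries two methyl groups and is bonded to S2. On the other side of S2 sits C6, a ring carbon with one hydrogen, doubly bonded to C4, and C4 carries the phenoxy group. C3 and C7 complete the ring with the second double bond, and C7 is attached to C9. The step as drawn is `C[C:9]1(C)[CH:7]=[CH:3][C:4](Oc2ccccc2)=[CH:6][S:2]1>>C[C:9](C)=[CH:7]/[CH:3]=[C:4](/Oc1ccccc1)[CH:6]=[S:2]`.

S2-C9 is the one bond that breaks. Along the chain, C9-C7 rises to a double bond, C7-C3 drops to a single bond, C3-C4 rises to a double bond, C4-C6 drops to a single bond, and S2-C6 rises to a double bond. As drawn, from left to right, this step is a six-electron ring opening of a 2H-thiopyran, in which the bond from sulfur to the saturated ring carbon breaks, to an open-chain thiocarbonyl compound with a cis middle double bond.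

From these structures the forecaster reasoned that the two methyl groups would help the opening. It argued that they should stabilize the new double bond at C9 and bring the barrier down. The phenoxy group on C4 was expected to stabilize the open chain through conjugation. The forecaster pictured a cyclic transition structure that would keep the barrier in check. The forecaster judged that the new carbon-sulfur double bond would be a weak pi bond, so the open form should lie above the ring.

Now, how high is the climb? The level is ωB97M-V/def2-TZVP//B3LYP-D3(BJ)/def2-SVP in the gas phase and the energies are given in electronic energy, unless something else is named; a barrier is counted from the reactant at its lowest located minimum. The opening faces a barrier in electronic energy above the reactant at its lowest located minimum at ωB97M-V/def2-TZVP//B3LYP-D3(BJ)/def2-SVP in the gas phase that comes to 31.2 kcal/mol. The blind forecast of 28.0 kcal/mol for the barrier in electronic energy above the reactant at its lowest located minimum at ωB97M-V/def2-TZVP//B3LYP-D3(BJ)/def2-SVP in the gas phase lies 3.2 kcal/mol under the calculated value. Starting from the path's own end, the calculation finds a barrier in electronic energy above the minimum at the reactant end of the path at ωB97M-V/def2-TZVP//B3LYP-D3(BJ)/def2-SVP in the gas phase that comes to 31.2 kcal/mol.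

Next, the same geometries under other functionals. Keeping the structures of the saddle point and of the minima on both sides as B3LYP-D3(BJ)/def2-SVP gave them, the barrier in electronic energy above the reactant at its lowest located minimum in the gas phase is 22.9 kcal/mol at B3LYP-D3(BJ)/def2-SVP, 22.2 kcal/mol at B3LYP-D3(BJ)/6-31G(d), 30.0 kcal/mol at ωB97X-D/def2-TZVP and 31.2 kcal/mol at ωB97M-V/def2-TZVP. Each shift is taken against the level of the geometry. In electronic energy in the gas phase, the change from B3LYP-D3(BJ)/def2-SVP to B3LYP-D3(BJ)/6-31G(d)//B3LYP-D3(BJ)/def2-SVP moves the barrier, counted from the reactant at its lowest located minimum, by 0.7 kcal/mol, which counts as about the same. In electronic energy in the gas phase, the change from B3LYP-D3(BJ)/def2-SVP to ωB97X-D/def2-TZVP//B3LYP-D3(BJ)/def2-SVP raises the barrier, counted from the reactant at its lowest located minimum, by 7.1 kcal/mol.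

Four more shifts come last. First, going from the gas phase to a conductor-like polarizable continuum model of acetonitrile at B3LYP-D3(BJ)/def2-SVP, in electronic energy, moves the barrier, counted from the reactant at its lowest located minimum, by 0.3 kcal/mol, which counts as about the same. Second, going from the gas phase to the SMD (solvation model based on density) continuum model of acetonitrile at B3LYP-D3(BJ)/def2-SVP, in electronic energy, moves the barrier, counted from the reactant at its lowest located minimum, by 0.4 kcal/mol, which counts as about the same. Third, going from the gas phase to a conductor-like polarizable continuum model of toluene at B3LYP-D3(BJ)/def2-SVP, in electronic energy, moves the barrier, counted from the reactant at its lowest located minimum, by 0.1 kcal/mol, which counts as about the same. Fourth, going from the gas phase to the SMD (solvation model based on density) continuum model of toluene at B3LYP-D3(BJ)/def2-SVP, in electronic energy, moves the barrier, counted from the reactant at its lowest located minimum, by 0.4 kcal/mol, which counts as about the same.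

Last question: where does the step lead? The opening ends with a reaction energy in electronic energy between the minima at the two ends of the path at ωB97M-V/def2-TZVP//B3LYP-D3(BJ)/def2-SVP in the gas phase that comes to 23.4 kcal/mol. The geometry's own level has a reaction energy in electronic energy between the minima at the two ends of the path at B3LYP-D3(BJ)/def2-SVP in the gas phase that comes to 17.5 kcal/mol. The step also has a reaction energy in electronic energy between the separate, relaxed molecules of the two sides at ωB97M-V/def2-TZVP//B3LYP-D3(BJ)/def2-SVP in the gas phase that comes to 19.3 kcal/mol. As for where the step ends up, the blind forecast of 10.0 kcal/mol for the reaction energy in electronic energy between the separate, relaxed molecules of the two sides at ωB97M-V/def2-TZVP//B3LYP-D3(BJ)/def2-SVP in the gas phase lies 9.3 kcal/mol under the calculated value.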